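Reading this as a synthetic chemist, I start where the forecaster started. It had the drawn structures, the list of bonds that change, the level, the medium and the questions asked. It had no length, no energy and nothing else from the calculation, so all it could work from was the drawing.

The reaction as drawn is `[SiH3:1][CH2:8][CH2:4][F:9]>>[SiH3:1][F:9].[CH2:8]=[CH2:4]`. As drawn, from left to right, this step is a four-centre beta-elimination of a 2-substituted ethylsilane. The silyl group sits on C8, the fluorine sits on C4, and those two carbons are neighbours. Si1-F9 forms, Si1-C8 breaks, C4-F9 breaks, and C8-C4 rises to a double bond. One molecule goes in and two come out.

The forecaster pictured a unimolecular collapse with nothing from outside taking part. It reasoned that positive character would develop on C4 as C4-F9 stretched, and that the electrons of Si1-C8 would flow into that opening. The forecaster thought that silicon would accept a fifth neighbour, and that fluorine could begin bonding to Si1 while Si1-C8 was still in place.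

For the height of the barrier, the forecaster reasoned that breaking a carbon-fluorine bond would be costly. It also argued that the partial bonds of the cyclic arrangement would add to that cost. Against this, it reasoned that forming the silicon-fluorine bond in the same motion would keep the barrier under what the silicon-carbon bond strength alone would suggest.

The forecaster expected the step to release energy because the new silicon-fluorine bond would be very strong. It reasoned that this would pull the transition state toward the middle. On the geometry, the forecaster expected Si1-C8 to be clearly stretched yet clearly unbroken. It expected Si1-F9 to have come a good way toward its final length because the fluorine would already be tightly held by silicon. The forecaster concluded that the transition state would be neither early nor late, but central.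

Now to the calculation. In the calculation, the path runs in one stage. The saddle point on that path carries a single imaginary frequency of 545i cm-1.

Energies are the next thing to settle, and for these barriers are counted from the minimum at the reactant end of the path; unless something else is named they are given in electronic energy, in the gas phase, at ωB97M-V/def2-TZVP//B3LYP-D3(BJ)/def2-SVP. Between the two ends, the calculation gives a reaction energy in electronic energy between the minima at the two ends of the path at ωB97M-V/def2-TZVP//B3LYP-D3(BJ)/def2-SVP in the gas phase that comes to -15.6 kcal/mol. The climb to the saddle point is a barrier in electronic energy above the minimum at the reactant end of the path at ωB97M-V/def2-TZVP//B3LYP-D3(BJ)/def2-SVP in the gas phase that comes to 33.3 kcal/mol. The blind forecast of 34.0 kcal/mol for the barrier in electronic energy above the minimum at the reactant end of the path at ωB97M-V/def2-TZVP//B3LYP-D3(BJ)/def2-SVP in the gas phase came out 0.7 kcal/mol too high, which counts as a hit.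

Next comes the geometry, starting with the bond between silicon and carbon. The optimised reactant has Si1-C8 measuring 1.90 Å at the reactant end of the path, and the saddle point has Si1-C8 measuring 2.15 Å at the transition state. The forecast of 2.25 Å for Si1-C8 came out 0.10 Å too long, which counts as a hit.

The new bond between silicon and fluorine comes next. The product carries Si1-F9 measuring 1.63 Å at the product end of the path, and the saddle point carries Si1-F9 measuring 1.87 Å at the transition state. The forecast of 1.95 Å for Si1-F9 came out 0.08 Å too long, which counts as a hit.

The third drawn change is the carbon-fluorine bond, which starts from C4-F9 measuring 1.39 Å at the reactant end of the path and then reaches C4-F9 measuring 1.84 Å at the transition state.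

How far has each bond come at the saddle point? Here by bond order is meant the Wiberg bond order in the IAO basis, by charge the IAO charge, at B3LYP-D3(BJ)/def2-SVP. The carbon-carbon link between the two methylene ends shows a bond order of 1.37 for C8-C4 at the transition state. Si1-F9 stands at 52% of its change in bond order, Si1-C8 stands at 44% of its change in bond order, and C4-F9 stands at 58% of its change in bond order. The three forming and breaking bonds have made 52% of their change in bond order on average, and the calculation assigns the step a synchronicity of 0.93 at the transition state. The blind forecast that the transition state would be central holds: this is a central transition state.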